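Student: When these two molecules join up, what happens at the transition state, and how high is the climb?

Tutor: Let us begin with the drawings. To fix names, partner A is `CC(=O)[C:2](C)=[N+:1]=[N-:7]`, which bears N1, C2 and N7, and partner B is `[CH:9]#[C:4]Br`, which bears C4 and C9. C2 carries a methyl group and an acetyl group, and it is joined to N1, which bears the formal positive charge; N7 at the end of the chain bears the formal negative one. In the alkyne, C4 carries the bromine and C9 carries a hydrogen. In the product `CC(=O)[C@:2]1(C)[N:1]=[N:7][CH:9]=[C:4]1Br`, C2 is bonded to C4 and N7 to C9. So C2-C4 forms and N7-C9 forms, and a five-membered ring results. In the drawing C2-N1 drops to a single bond, and the triple bond C4-C9 drops to a double bond.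

What is open? How long are the two new bonds at the saddle point, how much bonding do they already hold, which partner hands over electrons, and what does it cost to bend each partner into shape?

Geometry comes before anything else. The reacting atoms form a ring of five atoms, and the optimised structure has C2-C4 at 2.30 Å and N7-C9 at 2.24 Å at the transition state. For what these distances hold in bonding we need a convention: by bond order is meant the Wiberg bond order in the IAO basis, by charge the IAO charge, at B3LYP-D3(BJ)/def2-SVP. On that scale, the bond order of C2-C4 at the transition state, 0.27, and that of N7-C9, 0.28, are about the same. As a share of the whole change, on average the two forming bonds stand at 26% of their change in bond order at the transition state. Where between the two ends does that place the structure? In the calculation, the saddle point is early, and the path runs in one stage.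

Which way do the electrons go? By the charges, partner A has given up 0.12 e of charge at the transition state.

Now the energies, and a word on how they are counted: energies are given in electronic energy at ωB97M-V/def2-TZVP//B3LYP-D3(BJ)/def2-SVP in the gas phase, unless something else is named, and a barrier is counted from the separated molecules. What is the price of bending? Here the electronic distortion energy of partner B at B3LYP-D3(BJ)/def2-SVP in the gas phase, 12.2 kcal/mol, is smaller than that of partner A, 17.2 kcal/mol. Against that cost stands the attraction between the bent partners: the 17.2 kcal/mol of electronic energy to distort partner A, the 12.2 kcal/mol of electronic energy to distort partner B and the electronic interaction energy of -17.2 kcal/mol between them add up to the barrier of 12.2 kcal/mol in electronic energy above the separated molecules at B3LYP-D3(BJ)/def2-SVP in the gas phase.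

How high, then, is the climb at the level we chose for energies? The computed answer is a 15.9 kcal/mol barrier in electronic energy above the separated molecules at ωB97M-V/def2-TZVP//B3LYP-D3(BJ)/def2-SVP in the gas phase. And where does the step end? The ring closure finishes with a reaction energy of -54.1 kcal/mol in electronic energy between the separate, relaxed molecules of the two sides at ωB97M-V/def2-TZVP//B3LYP-D3(BJ)/def2-SVP in the gas phase.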